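In `[CH:5]#[N+:2][O-:9].O=[N+]([O-])/[CH:8]=[CH:1]/C1CC1>>O=[N+]([O-])[C@@H:8]1[CH:5]=[N:2][O:9][C@H:1]1C1CC1` two bonds have to be made, C5-C8 and O9-C1, and none has to be broken outright. The other changes are changes of bond order. C5-N2 drops from a triple bond to a double bond. C8-C1 drops to a single bond. N2-O9 is drawn as a single bond on both sides of the arrow, so the drawing alone shows no change there.

Take the partners in turn. `[CH:5]#[N+:2][O-:9]` is a nitrile oxide: C5 carries one hydrogen, N2 bears a formal positive charge and O9 a formal negative charge. Its two ends, C5 and O9, take up the new bonds, and N2 between them gains none. `O=[N+]([O-])/[CH:8]=[CH:1]/C1CC1` is a nitroalkene: C8 carries the nitro group, C1 carries the cyclopropyl group, and these two groups stand on opposite sides of the double bond as drawn. The labels fix the pairing: C5 joins C8, the carbon with the nitro group, and O9 joins C1, the carbon with the cyclopropyl group.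

Tracing those two bonds gives the product `O=[N+]([O-])[C@@H:8]1[CH:5]=[N:2][O:9][C@H:1]1C1CC1`, with a five-membered ring running C8, C5, N2, O9, C1 and back to C8. In this ring C5 keeps its hydrogen and is double-bonded to N2, O9 is joined to N2 and C1, and N2 and O9 are both neutral as drawn. The nitro group is attached to C8, next to C5, and the cyclopropyl group to C1, next to O9; the three-membered ring is untouched. C8 and C1 are both stereocentres in the drawn product. Both new bonds belong to one step, and at the saddle point the reacting atoms form a ring of five atoms.

No structure was relaxed in a solvent: each number there rests on single points at the gas-phase geometries and is set against the gas phase; energies are electronic, at B3LYP-D3(BJ)/def2-SVP, the barrier counted from the complex of the two partners; 0.5 kcal/mol or less counts as about the same. For this step the calculation finds a barrier of 17.2 kcal/mol in the gas phase. The conductor-like model lowers the barrier by 1.1 kcal/mol in acetonitrile and lowers it by 0.6 kcal/mol in toluene. SMD lowers the barrier by 1.2 kcal/mol in acetonitrile and lowers it by 0.3 kcal/mol in toluene: the second counts as about the same as in the gas phase. The conductor-like model and SMD lie within 0.5 kcal/mol of each other in the barrier, for each solvent. By charge is meant the IAO charge. The labelled atoms are C1, N2, C5, C8 and O9, the atoms of the product ring as drawn, and at them C5-C8 and O9-C1 form, C5-N2 drops to a double bond and C8-C1 drops to a single bond. The labelled atoms bear 0.21 e less charge, whatever its sign, at the transition state than at the reactant end of the path. Of every 100 steps computed alike whose labelled atoms bear over 0.10 e less charge, signs aside, at the transition state, acetonitrile in the conductor-like model lowers the barrier in 31, leaves it about the same in 36 and raises it in 33: this step is one of the 31 with the lower barrier; in SMD acetonitrile lowers this step's barrier.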